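Exam question: how high is the barrier of this step, and by how much does that number differ from level to level on one set of optimised geometries?

In `CO[C:6]([CH:2]=[CH2:5])=[CH2:4].COC(=O)[C:3](F)=[CH2:1]>>COC(=O)[C@:3]1(F)[CH2:5][CH:2]=[C:6](OC)[CH2:4][CH2:1]1`, a methoxy group sits on C6 of the left-hand molecule. C6 is double-bonded to the methylene end C4 and singly bonded to C2, and C2 is double-bonded to the methylene end C5. In the other molecule, C3 carries a fluorine and the ester group and is double-bonded to the methylene end C1. Two bonds form: C5-C3 and C4-C1. C3-C1, C5-C2 and C6-C4 each drop to a single bond, and C2-C6 rises to a double bond. The product as drawn holds a ring of six carbons, with the methoxy group on C6 and with the fluorine and the ester group on C3.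

As drawn, from left to right, this step is a Diels-Alder reaction.

The saddle point and the minima on both sides were optimised at B3LYP-D3(BJ)/def2-SVP in the gas phase. This saddle point is exo, and its reacting atoms form a ring of six atoms. Every other level named below is a single point on those geometries. What does each of these levels do to the barrier of this one saddle point? How high is the barrier at each level? What reaction energy comes with each?

For what follows, unless the sentence names something else, read every energy as electronic energy at B3LYP-D3(BJ)/def2-SVP in the gas phase and every barrier as measured from the separated molecules.

The dispersion term comes up for the level that carries none, B3LYP/def2-SVP: at B3LYP-D3(BJ)/def2-SVP, in electronic energy, the D3(BJ) dispersion term lowers the barrier, counted from the separated molecules, by 8.7 kcal/mol. With the basis set changed next, set against B3LYP-D3(BJ)/def2-SVP, B3LYP-D3(BJ)/def2-TZVP//B3LYP-D3(BJ)/def2-SVP raises the barrier, counted from the separated molecules, by 3.4 kcal/mol; both barriers are in electronic energy in the gas phase. With another functional and another basis set, set against B3LYP-D3(BJ)/def2-SVP, M06-2X/6-311+G(d,p)//B3LYP-D3(BJ)/def2-SVP raises the barrier, counted from the separated molecules, by 4.9 kcal/mol; both barriers are in electronic energy in the gas phase.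

How high, then, is the barrier at each of the four levels? In the calculation, the barrier in electronic energy above the separated molecules in the gas phase, always with the saddle point and the minima on both sides as optimised at B3LYP-D3(BJ)/def2-SVP, comes to 13.3 kcal/mol at B3LYP-D3(BJ)/def2-SVP, 22.0 kcal/mol at B3LYP/def2-SVP, 16.7 kcal/mol at B3LYP-D3(BJ)/def2-TZVP and 18.2 kcal/mol at M06-2X/6-311+G(d,p).

Now the two sides of the equation, in the same order of levels. The step as drawn comes with a -48.2 kcal/mol reaction energy between the separate, relaxed molecules of the two sides, in electronic energy at B3LYP-D3(BJ)/def2-SVP in the gas phase. Next stands a -41.0 kcal/mol reaction energy between the separate, relaxed molecules of the two sides, in electronic energy at B3LYP/def2-SVP//B3LYP-D3(BJ)/def2-SVP in the gas phase. Then comes a -40.9 kcal/mol reaction energy between the separate, relaxed molecules of the two sides, in electronic energy at B3LYP-D3(BJ)/def2-TZVP//B3LYP-D3(BJ)/def2-SVP in the gas phase. The computed series closes with a -49.9 kcal/mol reaction energy between the separate, relaxed molecules of the two sides, in electronic energy at M06-2X/6-311+G(d,p)//B3LYP-D3(BJ)/def2-SVP in the gas phase.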